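I read the groups on the reacting atoms in `COC(=O)C[C@:1]12O[C@H:8]([CH:9]=[CH:7]1)[C:3](C(F)(F)F)=[C:6]2C(F)(F)F>>COC(=O)C[c:1]1o[cH:8][c:3](C(F)(F)F)[c:6]1C(F)(F)F.[CH:7]#[CH:9]`. C1 carries the side chain with the ester group, and it is bonded to the bridging oxygen, C7 and C6. C8 carries one hydrogen, and it is bonded to the same oxygen, C9 and C3. C3 and C6 each hold a trifluoromethyl group and share a double bond. C7 and C9 hold hydrogens and share the other double bond.

The step drawn here, read from left to right, is a retro-Diels-Alder loss of an alkyne from a 7-oxanorbornadiene to a furan.

So C1-C7 breaks and C8-C9 breaks. C7 and C9 leave as the alkyne. C1-C6 and C3-C8 gain double-bond character, C7-C9 rises to a triple bond, and C6-C3 drops to a single bond. The ring of C1, the oxygen, C8, C3 and C6 is the furan.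

The forecaster argued that gaining the furan would help the step. It reasoned that trading two sigma bonds for two weak pi bonds would count against the step, and it expected the reaction to end uphill in electronic energy. The forecaster pictured the saddle point as the addition of the alkyne onto the furan, which it thought would be sluggish. It concluded that the barrier should stand above the reaction energy.

Now I need a height. What follows is electronic energy at ωB97M-V/def2-TZVP on geometries from B3LYP-D3(BJ)/def2-SVP in the gas phase wherever nothing else is named, with each barrier counted from the reactant at its lowest located minimum. I begin with the bare electronic energy, where the calculation has a 40.9 kcal/mol barrier in electronic energy above the reactant at its lowest located minimum at ωB97M-V/def2-TZVP//B3LYP-D3(BJ)/def2-SVP in the gas phase. For the climb itself, the blind forecast of 38.0 kcal/mol for the barrier in electronic energy above the reactant at its lowest located minimum at ωB97M-V/def2-TZVP//B3LYP-D3(BJ)/def2-SVP in the gas phase was 2.9 kcal/mol too low.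

Zero-point energy comes next, and with it I have a 37.6 kcal/mol barrier in electronic energy with zero-point energy above the reactant at its lowest located minimum at ωB97M-V/def2-TZVP//B3LYP-D3(BJ)/def2-SVP in the gas phase. Enthalpy is my next stop, at a 38.3 kcal/mol barrier in enthalpy above the reactant at its lowest located minimum at ωB97M-V/def2-TZVP//B3LYP-D3(BJ)/def2-SVP in the gas phase.

What a rate constant depends on is the difference between the transition state and the reactant with thermal motion counted in. I write down a 36.2 kcal/mol barrier in free energy (harmonic, 1 atm) above the reactant at its lowest located minimum at ωB97M-V/def2-TZVP//B3LYP-D3(BJ)/def2-SVP in the gas phase. Then the treatment of the low modes: the computed value is a 36.8 kcal/mol barrier in free energy (low modes after Grimme, 1 atm) above the reactant at its lowest located minimum at ωB97M-V/def2-TZVP//B3LYP-D3(BJ)/def2-SVP in the gas phase. The standard state is my last term, and there I have a 36.2 kcal/mol barrier in free energy (harmonic, 1 M) above the reactant at its lowest located minimum at ωB97M-V/def2-TZVP//B3LYP-D3(BJ)/def2-SVP in the gas phase and a 36.8 kcal/mol barrier in free energy (low modes after Grimme, 1 M) above the reactant at its lowest located minimum at ωB97M-V/def2-TZVP//B3LYP-D3(BJ)/def2-SVP in the gas phase.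

Where does the count begin? The path has its own end point on the reactant side. From there I find a 39.4 kcal/mol barrier in electronic energy above the minimum at the reactant end of the path at ωB97M-V/def2-TZVP//B3LYP-D3(BJ)/def2-SVP in the gas phase.

Now I turn to where the step leads. The path ends with a 10.6 kcal/mol reaction energy in electronic energy between the minima at the two ends of the path at ωB97M-V/def2-TZVP//B3LYP-D3(BJ)/def2-SVP in the gas phase. The geometry level gives an 8.1 kcal/mol reaction energy in electronic energy between the minima at the two ends of the path at B3LYP-D3(BJ)/def2-SVP in the gas phase. The separated products come with a 15.6 kcal/mol reaction energy in electronic energy between the separate, relaxed molecules of the two sides at ωB97M-V/def2-TZVP//B3LYP-D3(BJ)/def2-SVP in the gas phase. The blind forecast of 8.0 kcal/mol for the reaction energy in electronic energy between the separate, relaxed molecules of the two sides at ωB97M-V/def2-TZVP//B3LYP-D3(BJ)/def2-SVP in the gas phase was 7.6 kcal/mol too low.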